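Difluoromethyl member: `C[C:9]1=[CH:5][CH2:6][S:1](=O)(=O)[CH2:10][CH:4]=[C:7]1C(F)F>>C/[C:9]([CH:5]=[CH2:6])=[C:7](\C(F)F)[CH:4]=[CH2:10].O=[S:1]=O`. Isopropyl member: `CC(C)[C:7]1=[CH:4][CH2:10][S:1](=O)(=O)[CH2:6][CH:5]=[C:9]1C>>CC(C)/[C:7](=[C:9](\C)[CH:5]=[CH2:6])[CH:4]=[CH2:10].O=[S:1]=O`. One class holds both reactions shown: taken from left to right as drawn, either one is a cheletropic loss of sulfur dioxide from a 2,7-dihydrothiepine 1,1-dioxide to a hexa-1,3,5-triene whose middle double bond is cis along the chain.

Same in both reactions: one molecule on the left-hand side, two on the right-hand side, and the whole skeleton apart from one group. Left-hand side, each member: a single seven-membered ring holding a sulfur with two oxygens on it. Reading round that ring: S1, C6, C5, C9, C7, C4, C10, back to S1, with ring double bonds C5-C9 and C7-C4 and a methyl group on C9. Right-hand side, each member: sulfur dioxide as a molecule of its own, plus an open chain of six carbons, C6, C5, C9, C7, C4, C10.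

C6-S1 and C10-S1 break, and that opens the ring. No bond appears between atoms that were unconnected on the left-hand side. C6-C5, C9-C7 and C4-C10 each rises to a double bond. C5-C9 and C7-C4 each drops to a single bond.

Now the one group that is changed. C7 carries a difluoromethyl group in the difluoromethyl member and an isopropyl group in the isopropyl member. On both sides of each reaction that group sits right on C7, an atom whose bonds change.

Which member has the lower, that is the more negative, reaction energy is said only for differences above 1.0 kcal/mol; only the level changes; the reaction energies stay electronic and in the gas phase; the four numbers rest on the structures optimised at B3LYP-D3(BJ)/def2-SVP; either member's reaction energy is a difference between the separate, relaxed molecules of the two sides: right-hand side less left-hand side. The difluoromethyl member has a reaction energy of 25.8 kcal/mol at M06-2X/def2-TZVP, the isopropyl member one of 27.5 kcal/mol; the difluoromethyl member's reaction energy is the lower of the two, by 1.7 kcal/mol. Taken at ωB97M-V/def2-TZVP, the reaction energy is 26.3 kcal/mol in the difluoromethyl member's case and 27.4 kcal/mol in the isopropyl member's: a difference of 1.1 kcal/mol, and the difluoromethyl member lies lower. Run the isopropyl member's reaction forwards and the difluoromethyl member's backwards, on paper: the energy of that exchange is the isopropyl member's reaction energy less the difluoromethyl member's. The shifts from M06-2X/def2-TZVP to ωB97M-V/def2-TZVP are +0.5 kcal/mol (the difluoromethyl member) and -0.1 kcal/mol (the isopropyl member); that takes the difference from +1.7 kcal/mol to +1.1 kcal/mol: a change of 0.6 kcal/mol. In this class, where 128 pairs of 92 reactions are counted, a pair's difference changes by a median of 0.2 kcal/mol, against 0.1 kcal/mol for a reaction energy alone, both as sizes; in eight pairs out of ten the change is 0.4 kcal/mol or less; 71 pairs can be ranked at M06-2X/def2-TZVP, and at ωB97M-V/def2-TZVP the ranking is unchanged in 67, reversed in none and lost, as too close, in 4; the pairs counted for the class include this pair. For a pair of the class that was not counted, the difference at ωB97M-V/def2-TZVP can be put equal to the one at M06-2X/def2-TZVP, a rule that is off by 0.4 kcal/mol or less eight times out of ten; of the 71 ranked pairs the ranking survives in 67; single reaction energies are shifted no more than differences in this class: 0.1 kcal/mol against 0.2 kcal/mol in the median; what is measured is the change of level, not the error of either level. In this pair the difference changes by 0.6 kcal/mol, outside the rule's 0.4 kcal/mol; and the difluoromethyl member keeps the lower reaction energy from M06-2X/def2-TZVP to ωB97M-V/def2-TZVP.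

How often such an estimate holds was counted on some computed cases of the class; for further cases it may hold less often.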